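Let us start with what is drawn on the board. In `CN(C)C(=O)[CH:7]=[N+:8]=[N-:9]` the carbon C7 carries one hydrogen and sits next to the carbonyl of the dimethylamide group; it is bonded to N8, which bears the formal positive charge, and N8 is bonded to the terminal N9, which bears the formal negative charge. The other molecule, `C[C:2]1=[CH:6]C1`, is a ring of three carbons. Its double bond joins C2, which carries a methyl group, and C6, which carries a hydrogen; the third ring atom is a methylene.

Now we look at the product, `CN(C)C(=O)[C@@H:7]1[N:8]=[N:9][C@@:2]2(C)C[C@@H:6]12`. Two bonds are new. C7-C6 forms, and N9-C2 forms, so the carbon next to the amide is joined to the unsubstituted alkene carbon and the terminal nitrogen to the methyl-bearing one. C6-C2 drops to a single bond, and C7-N8 drops to a single bond as well. At the saddle point the reacting atoms C7, N8, N9, C2 and C6 form a ring of five atoms, and the amide carbonyl group is s-trans to the reacting C7-N8 double bond.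

We need a convention at this point: energies are given in electronic energy at B3LYP-D3(BJ)/def2-SVP in the gas phase, unless something else is named, and a barrier is counted from the separated molecules. The saddle point and the minima on both sides were optimised at that level, and every other level we write down is a single point on those structures.

How high is the barrier at the geometry's own level? We write down a barrier in electronic energy above the separated molecules at B3LYP-D3(BJ)/def2-SVP in the gas phase that comes to 11.2 kcal/mol.

What do the other levels make of the same saddle point? We take them by name, one after another. Next on the board stands a barrier in electronic energy above the separated molecules at M06-2X/6-311+G(d,p)//B3LYP-D3(BJ)/def2-SVP in the gas phase that comes to 15.6 kcal/mol. Below it we write a barrier in electronic energy above the separated molecules at ωB97X-D/6-311+G(d,p)//B3LYP-D3(BJ)/def2-SVP in the gas phase that comes to 16.4 kcal/mol. The computed value in the following line is a barrier in electronic energy above the separated molecules at ωB97X-D/def2-SVP//B3LYP-D3(BJ)/def2-SVP in the gas phase that comes to 15.2 kcal/mol. The list of barriers ends with a barrier in electronic energy above the separated molecules at ωB97X-D/def2-TZVP//B3LYP-D3(BJ)/def2-SVP in the gas phase that comes to 18.4 kcal/mol.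

How do the reaction energies come out? The optimisation level has a -55.2 kcal/mol reaction energy in electronic energy between the separate, relaxed molecules of the two sides at B3LYP-D3(BJ)/def2-SVP in the gas phase. Beside it we put a -57.9 kcal/mol reaction energy in electronic energy between the separate, relaxed molecules of the two sides at M06-2X/6-311+G(d,p)//B3LYP-D3(BJ)/def2-SVP in the gas phase.

Now the shifts against the geometry's own level, in the same order. Going from B3LYP-D3(BJ)/def2-SVP to M06-2X/6-311+G(d,p)//B3LYP-D3(BJ)/def2-SVP, in electronic energy in the gas phase, raises the barrier, counted from the separated molecules, by 4.4 kcal/mol. Going from B3LYP-D3(BJ)/def2-SVP to ωB97X-D/6-311+G(d,p)//B3LYP-D3(BJ)/def2-SVP, in electronic energy in the gas phase, raises the barrier, counted from the separated molecules, by 5.2 kcal/mol. Going from B3LYP-D3(BJ)/def2-SVP to ωB97X-D/def2-SVP//B3LYP-D3(BJ)/def2-SVP, in electronic energy in the gas phase, raises the barrier, counted from the separated molecules, by 4.0 kcal/mol. Going from B3LYP-D3(BJ)/def2-SVP to ωB97X-D/def2-TZVP//B3LYP-D3(BJ)/def2-SVP, in electronic energy in the gas phase, raises the barrier, counted from the separated molecules, by 7.2 kcal/mol.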